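The difluoromethyl member starts as `C[S:2][O:8][C:4]1([C:6]#[C:9]C(F)F)CCC1`, the pentafluorophenyl member as `C[S:2][O:8][C:4]1([C:6]#[C:9]c2c(F)c(F)c(F)c(F)c2F)CCC1`. In both drawings a methyl group sits on S2, S2 is joined to O8, and O8 is joined to the ring carbon C4. C4 carries the alkyne carbons C6 and C9. The two molecules differ only in the group on C9.

Which bonds change? In each member C9-S2 forms and C4-O8 breaks. O8-S2 rises to a double bond, C6-C9 drops from a triple to a double bond, and C6-C4 gains double-bond character. The reacting atoms form a ring of five atoms at the transition state of each member. The varied group therefore stands directly on an atom that gains a bond.

What should a group in that position do? The forecaster reasoned that electron density would build up on C9 as sulfur attacks the alkyne. A group able to accept that charge should lower the barrier. The forecaster judged that the pentafluorophenyl group could spread the charge across its ring. It thought that the difluoromethyl group could withdraw charge only inductively. The forecaster expected the pentafluorophenyl member to have the lower barrier, and it expected a clear gap between the two.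

What follows is electronic energy at ωB97M-V/def2-TZVP on geometries from B3LYP-D3(BJ)/def2-SVP in the gas phase, with each barrier counted from the minimum at the reactant end of the path, wherever nothing else is named. The blind forecast that the pentafluorophenyl member would have the lower barrier does not hold: the barrier in electronic energy above the minimum at the reactant end of the path at ωB97M-V/def2-TZVP//B3LYP-D3(BJ)/def2-SVP in the gas phase for the difluoromethyl member, 15.1 kcal/mol, is lower than that for the pentafluorophenyl member, 24.6 kcal/mol. As for the size of the difference, the blind forecast of 2.0 kcal/mol for the gap by which the pentafluorophenyl member would lie below the other, both barriers taken in electronic energy above the minimum at the reactant end of the path at ωB97M-V/def2-TZVP//B3LYP-D3(BJ)/def2-SVP in the gas phase, came out 11.5 kcal/mol too large.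

How far apart do the two barriers stand? In the calculation, the barrier in electronic energy above the minimum at the reactant end of the path at ωB97M-V/def2-TZVP//B3LYP-D3(BJ)/def2-SVP in the gas phase of the difluoromethyl member lies 9.5 kcal/mol below that of the pentafluorophenyl member.

What do the two transition states look like? Bond orders are Wiberg bond orders in the IAO basis, at B3LYP-D3(BJ)/def2-SVP. The varied group stands on C9, and the bond to ask about next is C9-S2. For this bond, the share of its change in bond order that C9-S2 has made at the transition state of the pentafluorophenyl member, 54%, is smaller than that at the transition state of the difluoromethyl member, 78%.

The breaking bond C4-O8 stands at the other end of the reacting chain. In the optimised structures, the share of its change in bond order that C4-O8 has made at the transition state of the difluoromethyl member, 45%, is smaller than that at the transition state of the pentafluorophenyl member, 53%.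

How do the two bonds stand within each member? At the transition state of the difluoromethyl member, C9-S2 is further along than C4-O8, while at the transition state of the pentafluorophenyl member, C9-S2 and C4-O8 are about equally far along. On how evenly the bonds change, the synchronicity at the transition state of the difluoromethyl member, 0.73, is smaller than that at the transition state of the pentafluorophenyl member, 0.99. Taking the pair of bonds as one measure, the mean share of their change in bond order that the two forming and breaking bonds have made at the transition state of the difluoromethyl member, 61%, is larger than that at the transition state of the pentafluorophenyl member, 53%.

Where on the path does each saddle point stand? The transition state of the difluoromethyl member is late, and the transition state of the pentafluorophenyl member is central.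

Where does each step end? In the calculation, the reaction energy in electronic energy between the minima at the two ends of the path at ωB97M-V/def2-TZVP//B3LYP-D3(BJ)/def2-SVP in the gas phase for the difluoromethyl member, -1.6 kcal/mol, is lower than that for the pentafluorophenyl member, 5.0 kcal/mol.

Does the progress of C9-S2 at the transition state go along with the barrier in this pair?

In this pair the lower barrier in electronic energy above the minimum at the reactant end of the path at ωB97M-V/def2-TZVP//B3LYP-D3(BJ)/def2-SVP in the gas phase goes with the larger share of its change in bond order that C9-S2 has made at the transition state. By experiment this kind of rearrangement runs downhill, even where a calculation makes it uphill: in solution, propargylic sulfenates as a rule turn wholly into the allenyl sulfoxides.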